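Which bonds have to be made and which broken in `[CH:4]#[N+:7][CH2-:5].COC[CH:8]=[CH2:1]>>COC[C@@H:8]1[CH2:5][N:7]=[CH:4][CH2:1]1`? The step drawn here, read from left to right, is a 1,3-dipolar cycloaddition of a nitrile ylide to an alkene.

Two bonds form, C4-C1 and C5-C8, each joining a carbon of the ylide to a carbon of the alkene. C1-C8, the double bond of the alkene, drops to a single bond. As drawn, no bond breaks: every atom of both molecules ends up in the one product.

What does the ylide bring to these bonds? `[CH:4]#[N+:7][CH2-:5]` is a chain of three heavy atoms, C4, N7 and C5, with hydrogen as its only substituent. C4 carries one hydrogen and a triple bond to the nitrogen. N7 bears the formal positive charge. C5 is a methylene end, joined to the nitrogen by a single bond, and it bears the formal negative charge.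

What does the alkene bring? `COC[CH:8]=[CH2:1]` is allyl methyl ether. C1 is its terminal methylene end, with two hydrogens. C8 carries one hydrogen and the methoxymethyl group, the only substituent on the double bond.

Which end meets which? The unsubstituted alkene carbon C1 is joined to C4, the ylide carbon with one hydrogen, and the substituted carbon C8 is joined to the methylene end C5.

What is new in the product? `COC[C@@H:8]1[CH2:5][N:7]=[CH:4][CH2:1]1` has a five-membered ring of four carbons and one nitrogen, closed by the two new bonds. The triple bond at the nitrogen appears there as a carbon-nitrogen double bond to C4, and the formal charges are gone. C8 is now a stereocentre, bearing one hydrogen and the methoxymethyl group.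

Both barriers are electronic energies in the gas phase, counted from the separated molecules, on geometries from B3LYP-D3(BJ)/def2-SVP. This step's barrier reads 4.0 kcal/mol at B3LYP-D3(BJ)/def2-SVP and 7.3 kcal/mol at ωB97M-V/def2-TZVP, a move by +3.3 kcal/mol. Among the 104 steps of its class computed alike the median move is +2.7 kcal/mol; between +2.2 kcal/mol and +3.2 kcal/mol lie eight of ten: this step lies over the upper end of that span. The barrier at B3LYP-D3(BJ)/def2-SVP with the class's median added came within 0.5 kcal/mol of the barrier at ωB97M-V/def2-TZVP in eight of ten or more of these steps: allow for as much on a next step of the class. For this step the sum is 6.7 kcal/mol and the barrier at ωB97M-V/def2-TZVP 7.3 kcal/mol: 0.6 kcal/mol apart, outside the allowance; with nothing added the two barriers lie 3.3 kcal/mol apart; this step is one of the 104 steps counted.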